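The bonds to be made and broken are read from the labels in `CCC(=O)[C:6](=[CH2:2])[C:8](C(=O)OC)=[N+:3]=[N-:4]>>CCC(=O)[C:6]1=[C:8](C(=O)OC)[N:3]=[N:4][CH2:2]1`.

On the left, C6 carries the ketone group and stands in a double bond to the methylene carbon C2. C8 carries the ester group and the diazo unit, with N3 bonded to C8 and N4 at the end of the chain. C2-N4 forms, and that new bond joins the methylene end to the terminal nitrogen. C2-C6 and C8-N3 each drop to a single bond, and C6-C8 rises to a double bond. The atoms C2, C6, C8, N3 and N4 make up a five-membered ring in the product, and the formal charges of the left side are gone.

As drawn, from left to right, this step is a 1,5-electrocyclisation of a vinyldiazo compound to a 3H-pyrazole.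

How high is the barrier to this change, and how do the two sides stand to each other? The saddle point and the minima on both sides were optimised at B3LYP-D3(BJ)/def2-SVP, and each further level is a single point on those structures. Unless something else is named, an energy here is an electronic energy at B3LYP-D3(BJ)/def2-SVP in the gas phase, and a barrier is counted from the reactant at its lowest located minimum. For the saddle point, the calculation finds a barrier of 31.4 kcal/mol in electronic energy above the reactant at its lowest located minimum at B3LYP-D3(BJ)/def2-SVP in the gas phase. The balance of the step comes out as a 0.8 kcal/mol reaction energy in electronic energy between the separate, relaxed molecules of the two sides at B3LYP-D3(BJ)/def2-SVP in the gas phase.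

How far does the barrier differ from level to level? The next level to ask is B3LYP/6-31G(d). The single point there brings a barrier of 29.8 kcal/mol in electronic energy above the reactant at its lowest located minimum at B3LYP/6-31G(d)//B3LYP-D3(BJ)/def2-SVP in the gas phase. For the two sides of the step, it brings a -2.9 kcal/mol reaction energy in electronic energy between the separate, relaxed molecules of the two sides at B3LYP/6-31G(d)//B3LYP-D3(BJ)/def2-SVP in the gas phase. Going from B3LYP-D3(BJ)/def2-SVP to B3LYP/6-31G(d)//B3LYP-D3(BJ)/def2-SVP, in electronic energy in the gas phase, lowers the barrier, counted from the reactant at its lowest located minimum, by 1.5 kcal/mol.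

What remains is M06-2X/def2-TZVP: which barrier and which reaction energy belong to it? Its single point has a barrier of 34.9 kcal/mol in electronic energy above the reactant at its lowest located minimum at M06-2X/def2-TZVP//B3LYP-D3(BJ)/def2-SVP in the gas phase. The two sides of the step stand at a -1.4 kcal/mol reaction energy in electronic energy between the separate, relaxed molecules of the two sides at M06-2X/def2-TZVP//B3LYP-D3(BJ)/def2-SVP in the gas phase. Going from B3LYP-D3(BJ)/def2-SVP to M06-2X/def2-TZVP//B3LYP-D3(BJ)/def2-SVP, in electronic energy in the gas phase, raises the barrier, counted from the reactant at its lowest located minimum, by 3.5 kcal/mol.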